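Read from the drawing, the reacting atoms carry few groups. In the formyl member, `C/[N:4]=[C:3](\C)[O:6][c:5]1ccccc1C=O`, the ring carbon C5 carries O6, O6 is joined to C3, and C3 carries a methyl group and a double bond to N4, which has a methyl group of its own. The reaction as drawn is `C/[N:4]=[C:3](\C)[O:6][c:5]1ccccc1C=O>>C[N:4]([C:3](C)=[O:6])[c:5]1ccccc1C=O`. C5-N4 forms and C5-O6 breaks, while O6-C3 rises to a double bond and C3-N4 drops to a single bond. The propanoyl member, `CCC(=O)c1cccc[c:5]1[O:6]/[C:3](C)=[N:4]/C`, differs in one group: a propanoyl group replaces the formyl group on the ring carbon next to C5. That group stands on no atom that gains or loses a bond; it sits on a neighbour of C5.

From the structures, the forecaster reasoned that either carbonyl group could accept the charge that would gather in the ring as N4 bonded to C5. The forecaster argued that the formyl group would be the stronger acceptor because its hydrogen would donate nothing, whereas the ethyl group would push some electron density into its own carbonyl. The forecaster also thought that the propanoyl group would be the likelier to twist out of the ring plane at the transition state, and that this would weaken its conjugation with the ring. The forecaster concluded that the formyl member would have the lower barrier, and it guessed a figure for the gap.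

The level is ωB97M-V/def2-TZVP//B3LYP-D3(BJ)/def2-SVP in the gas phase and the energies are given in electronic energy, unless something else is named; a barrier is counted from the reactant at its lowest located minimum. The blind forecast that the formyl member would have the lower barrier holds: the barrier in electronic energy above the reactant at its lowest located minimum at ωB97M-V/def2-TZVP//B3LYP-D3(BJ)/def2-SVP in the gas phase for the formyl member, 32.2 kcal/mol, is lower than that for the propanoyl member, 34.4 kcal/mol. As for the size of the separation, the blind forecast of 1.5 kcal/mol for the gap by which the formyl member would lie below the other, both barriers taken in electronic energy above the reactant at its lowest located minimum at ωB97M-V/def2-TZVP//B3LYP-D3(BJ)/def2-SVP in the gas phase, came out 0.7 kcal/mol too small, which counts as a hit. Across the pair, the barrier in electronic energy above the reactant at its lowest located minimum at ωB97M-V/def2-TZVP//B3LYP-D3(BJ)/def2-SVP in the gas phase of the formyl member lies 2.2 kcal/mol below that of the propanoyl member.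

Now the transition state of each member. The changed group stands next to C5, and the two bonds to ask about are the two at that carbon, C5-N4 and C5-O6. The bond orders are of Wiberg's kind, in the IAO basis, at B3LYP-D3(BJ)/def2-SVP. The two members are about the same in the mean share of their change in bond order that the two forming and breaking bonds have made, the share of its change in bond order that C5-N4 has made, the share of its change in bond order that C5-O6 has made and the synchronicity, all at the transition state. Within each member, at the transition state of the formyl member, C5-N4 is further along than C5-O6, and at the transition state of the propanoyl member, C5-O6 is less advanced than C5-N4. Along the path, the transition state is central in both members.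

The formyl member ends at `CC(=O)N(C)c1ccccc1C=O` and the propanoyl member at `CCC(=O)c1ccccc1N(C)C(C)=O`. For these end points, the reaction energy in electronic energy between the separate, relaxed molecules of the two sides at ωB97M-V/def2-TZVP//B3LYP-D3(BJ)/def2-SVP in the gas phase for the propanoyl member, -18.9 kcal/mol, and that for the formyl member, -18.1 kcal/mol, are about the same. Finally, the barrier in electronic energy above the reactant at its lowest located minimum at B3LYP-D3(BJ)/def2-SVP in the gas phase for the propanoyl member, 33.7 kcal/mol, is higher than that for the formyl member, 31.9 kcal/mol.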